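Starting from the drawing, `COC(=O)[C:1]1=[C:3](C(F)(F)F)[CH2:6][N:2]=[N:8][CH2:4]1>>COC(=O)[C:1]([C:3](C(F)(F)F)=[CH2:6])=[CH2:4].[N:2]#[N:8]`: the ester group sits on C1, the trifluoromethyl group sits on C3, and these two ring carbons are joined by the ring's one carbon-carbon double bond. C4 is the methylene carbon beside C1, C6 the methylene carbon beside C3, and each of them carries a nitrogen: N8 on C4, N2 on C6.

The step drawn here, read from left to right, is a retro-Diels-Alder loss of dinitrogen from a 3,6-dihydropyridazine to a diene.

Left side: one molecule, `COC(=O)[C:1]1=[C:3](C(F)(F)F)[CH2:6][N:2]=[N:8][CH2:4]1`, a six-membered ring whose two nitrogens are joined to each other by a double bond. N2 and N8 carry nothing beyond each other and one ring carbon apiece. Right side: two molecules. One is the open-chain diene `[CH2:4]=[C:1]([C:3](=[CH2:6])C(F)(F)F)C(=O)OC`, with C4 and C6 as its methylene ends and C1 and C3 as its inner carbons. The other is dinitrogen, `[N:2]#[N:8]`, made of N2 and N8.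

Gone on the product side are C6-N2 and C4-N8, the two ring bonds between carbon and nitrogen. C3-C6 rises to a double bond, and C1-C4 rises to a double bond. C1-C3 drops to a single bond. N2-N8 rises to a triple bond.

Electronic energies in the gas phase are used throughout; by reaction energy is meant the difference between the separate, relaxed molecules of the two sides; both levels are run on one set of geometries, from B3LYP-D3(BJ)/def2-SVP. From B3LYP-D3(BJ)/def2-SVP to B3LYP-D3(BJ)/def2-TZVP this step's reaction energy goes from -29.4 kcal/mol to -35.7 kcal/mol: a shift of -6.3 kcal/mol. Among the 345 steps counted for this class, the same change of level shifts the reaction energy by -6.1 kcal/mol in the median, by -6.6 kcal/mol to -5.5 kcal/mol in eight of ten; this step is among those counted and lies inside that span. Given a further step of the class, the class's rule gives that step's reaction energy at B3LYP-D3(BJ)/def2-TZVP as the one at B3LYP-D3(BJ)/def2-SVP less 6.1 kcal/mol, with a margin of 0.6 kcal/mol (how far that span reaches from its median); it is the shift's spread that the margin measures: how near either level comes to the true value is another matter. On this step: -29.4 kcal/mol less 6.1 kcal/mol gives -35.5 kcal/mol; at B3LYP-D3(BJ)/def2-TZVP the calculation gives -35.7 kcal/mol; the difference, 0.2 kcal/mol, is inside the margin.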